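The question is what "the barrier" of the step `COC(OC)/[N:1]=[C:5](\C)[O:6][c:7]1ccccc1>>COC(OC)[N:1]([C:5](C)=[O:6])[c:7]1ccccc1` amounts to, given that one saddle point can be quoted as several correct numbers.

In the reactant, N1 carries the dimethoxymethyl group and stands double-bonded to C5. C5 bears a methyl group and O6, and O6 bears the phenyl ring, attached through C7. The product keeps the dimethoxymethyl group on N1, and the phenyl ring now stands on that same nitrogen. C7-N1 forms and C7-O6 breaks. O6-C5 rises to a double bond and C5-N1 drops to a single bond, so the acetyl group of the product stands on N1. As drawn, from left to right, this step is a Chapman rearrangement.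

How high is the saddle point above the reactant? How far does that number move from one kind of energy to the next? And how far does it move on the same geometries at other levels?

Unless something else is named, an energy here is an electronic energy at ωB97M-V/def2-TZVP on geometries from B3LYP-D3(BJ)/def2-SVP in the gas phase, and a barrier is counted from the reactant at its lowest located minimum. The calculation finds a 41.7 kcal/mol barrier in electronic energy above the reactant at its lowest located minimum at ωB97M-V/def2-TZVP//B3LYP-D3(BJ)/def2-SVP in the gas phase.

Now the kinds of energy, one at a time. The next kind carries a 40.0 kcal/mol barrier in electronic energy with zero-point energy above the reactant at its lowest located minimum at ωB97M-V/def2-TZVP//B3LYP-D3(BJ)/def2-SVP in the gas phase. Then comes a 39.9 kcal/mol barrier in enthalpy above the reactant at its lowest located minimum at ωB97M-V/def2-TZVP//B3LYP-D3(BJ)/def2-SVP in the gas phase.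

Transition state theory places one quantity in the exponent of the rate constant, and that quantity comes next.

Its harmonic form carries a 40.7 kcal/mol barrier in free energy (harmonic, 1 atm) above the reactant at its lowest located minimum at ωB97M-V/def2-TZVP//B3LYP-D3(BJ)/def2-SVP in the gas phase. The second treatment of the low modes carries a 40.3 kcal/mol barrier in free energy (low modes after Grimme, 1 atm) above the reactant at its lowest located minimum at ωB97M-V/def2-TZVP//B3LYP-D3(BJ)/def2-SVP in the gas phase. Where the geometries themselves were optimised, going from electronic energy to free energy (low modes after Grimme, 1 atm) at B3LYP-D3(BJ)/def2-SVP in the gas phase lowers the barrier, counted from the reactant at its lowest located minimum, by 1.4 kcal/mol.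

The standard state is the remaining choice among the kinds of energy. For the harmonic form, the change of standard state gives a 40.7 kcal/mol barrier in free energy (harmonic, 1 M) above the reactant at its lowest located minimum at ωB97M-V/def2-TZVP//B3LYP-D3(BJ)/def2-SVP in the gas phase. For the other treatment, it gives a 40.3 kcal/mol barrier in free energy (low modes after Grimme, 1 M) above the reactant at its lowest located minimum at ωB97M-V/def2-TZVP//B3LYP-D3(BJ)/def2-SVP in the gas phase.

Next, the structures stay fixed and the method of the energy changes. Keeping the structures of the saddle point and of the minima on both sides as B3LYP-D3(BJ)/def2-SVP gave them, the barrier in electronic energy above the reactant at its lowest located minimum in the gas phase is 40.9 kcal/mol at B3LYP-D3(BJ)/def2-SVP, 41.3 kcal/mol at B3LYP-D3(BJ)/6-31G(d), 45.8 kcal/mol at M06-2X/6-31G(d), 39.5 kcal/mol at PBE0-D3(BJ)/def2-TZVP and 41.7 kcal/mol at ωB97M-V/def2-TZVP. Set against the level of the geometries, in electronic energy in the gas phase, the change from B3LYP-D3(BJ)/def2-SVP to B3LYP-D3(BJ)/6-31G(d)//B3LYP-D3(BJ)/def2-SVP moves the barrier, counted from the reactant at its lowest located minimum, by 0.4 kcal/mol, which counts as about the same. Next, in electronic energy in the gas phase, the change from B3LYP-D3(BJ)/def2-SVP to M06-2X/6-31G(d)//B3LYP-D3(BJ)/def2-SVP raises the barrier, counted from the reactant at its lowest located minimum, by 4.9 kcal/mol. Finally, in electronic energy in the gas phase, the change from B3LYP-D3(BJ)/def2-SVP to PBE0-D3(BJ)/def2-TZVP//B3LYP-D3(BJ)/def2-SVP lowers the barrier, counted from the reactant at its lowest located minimum, by 1.4 kcal/mol.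

Where does the step lead? The path ends at the product. The step has a reaction energy of -19.2 kcal/mol in electronic energy between the minima at the two ends of the path at B3LYP-D3(BJ)/def2-SVP in the gas phase. The step shows a reaction energy of -17.0 kcal/mol in electronic energy between the minima at the two ends of the path at ωB97M-V/def2-TZVP//B3LYP-D3(BJ)/def2-SVP in the gas phase.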